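`C[CH:9]1[C:1](N)=[N+:7]=[C-:3][NH:8]1`

Student: How high is the barrier for opening this ring, and how far has C9-N8 come apart at the transition state?

Let us begin with what the forecaster could see. It had the two drawn structures, the list of bonds that change, and the name of the method and medium. It had no energy, no length and no charge from the calculation. The reactant is `C[CH:9]1[C:1](N)=[N+:7]=[C-:3][NH:8]1`, a ring of five atoms made of C9, C1, N7, C3 and N8. C9 carries a methyl group and C1 an amino group. N7 is drawn with a formal positive charge and C3 with a formal negative charge. The product is the open chain `C/[CH:9]=[C:1](\N)[N:7]=[C:3]=[NH:8]`, drawn with no formal charges. Only C9-N8 breaks. In the drawings, C1-C9 rises to a double bond, C1-N7 drops to a single bond, and N8-C3 rises to a double bond.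

From these drawings the forecaster reasoned that the opening would release both the tension of the small ring and the separation of charge. It expected the step to give off a great deal of energy. The forecaster thought that the methyl group and the amino group would support the developing alkene. It also reasoned that no proton would have to move, so that the electrons could shift while the bond stretched. From all this the forecaster concluded that the transition state should come early. It expected C9-N8 to be stretched only somewhat past an ordinary single bond there, and it expected a barrier of low to moderate height.

Now to the calculation, starting with geometry. The optimised ring has a C9-N8 distance of 1.46 Å at the reactant end of the path. At the top of the path the same pair of atoms shows a C9-N8 distance of 2.11 Å at the transition state. On this length, the forecast of 1.95 Å for C9-N8 is 0.16 Å shorter than the calculated value.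

Next comes the question of how the electrons are distributed at that point. A word on definitions: charges are IAO charges and bond orders are Wiberg bond orders in the IAO basis, at B3LYP-D3(BJ)/def2-SVP. The breaking bond keeps a C9-N8 bond order of 0.41 at the transition state, and C9-N8 has covered 60% of the way to its product bond order. Around the ring of five reacting atoms the calculation finds an N8-C3 bond order of 1.83, an N7-C3 bond order of 1.46 and a C1-C9 bond order of 1.25. The remaining ring bond has a C1-N7 bond order of 1.31. The path runs in one stage. As to where the saddle point lies along the path, the blind forecast that the transition state would be early does not hold: the transition state is central.

Finally your question about the height. For the energies, what follows is electronic energy at ωB97M-V/def2-TZVP on geometries from B3LYP-D3(BJ)/def2-SVP in the gas phase wherever nothing else is named, with each barrier counted from the minimum at the reactant end of the path. Between the ring and the open chain there is a -12.3 kcal/mol reaction energy in electronic energy between the minima at the two ends of the path at ωB97M-V/def2-TZVP//B3LYP-D3(BJ)/def2-SVP in the gas phase. The climb itself comes out as a barrier of 36.9 kcal/mol in electronic energy above the minimum at the reactant end of the path at ωB97M-V/def2-TZVP//B3LYP-D3(BJ)/def2-SVP in the gas phase. The blind forecast of 16.0 kcal/mol for the barrier in electronic energy above the minimum at the reactant end of the path at ωB97M-V/def2-TZVP//B3LYP-D3(BJ)/def2-SVP in the gas phase lies 20.9 kcal/mol under the calculated value.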